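A: Start with what the forecaster could see. It had the drawn structures, the bonds that change, the level and the medium. It had no number of the calculation, neither an energy nor a distance.

B: So what stands on the drawing?

A: The reactant is `CS[C@@]1(C)C[C@H:6]2[CH:2]=[N:5][C@:4]1(C)[N:9]=[N:1]2`, and the products are `CS[C@@]1(C)C[CH:6]=[CH:2][N:5]=[C:4]1C` and `[N:1]#[N:9]`. The reactant holds a six-membered ring with two double bonds in it. N1 and N9 share one of them, and C2 and N5 share the other. C4 carries a methyl group and is bonded to N5, while C6 carries a hydrogen.

B: Which bonds go?

A: C4-N9 breaks and N1-C6 breaks, so N1 and N9 leave as dinitrogen. C4-N5 rises to a double bond, C6-C2 rises to a double bond, and C2-N5 drops to a single bond.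

B: What did the forecaster make of that?

A: The forecaster reasoned that a very strong triple bond would form and a conjugated diene would appear at the cost of two ordinary single bonds. The forecaster concluded that the step should be strongly exothermic, and that the transition state should come early.

B: And the two breaking bonds at that point?

A: Both were expected to be stretched at the saddle point. The forecaster argued that the substitution at the quaternary carbon C4 should weaken its bond to N9. It reasoned that the conjugation developing through N5 and C2 would weaken that bond as well. So C4-N9 was expected to be the longer of the two, and N1-C6 at its tertiary carbon was expected to lag.

B: And the height of the climb?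

A: The forecaster expected the substitution at C4 and the imine already in the ring to ease the barrier.

B: Then to the calculation. What frame do the energies stand in?

A: The level is ωB97M-V/def2-TZVP//B3LYP-D3(BJ)/def2-SVP in the gas phase and the energies are given in electronic energy, unless something else is named; a barrier is counted from the minimum at the reactant end of the path. The step comes out with a reaction energy in electronic energy between the minima at the two ends of the path at ωB97M-V/def2-TZVP//B3LYP-D3(BJ)/def2-SVP in the gas phase that comes to -39.5 kcal/mol.

B: And the climb?

A: The calculation gives an 8.9 kcal/mol barrier in electronic energy above the minimum at the reactant end of the path at ωB97M-V/def2-TZVP//B3LYP-D3(BJ)/def2-SVP in the gas phase. The blind forecast of 21.0 kcal/mol for the barrier in electronic energy above the minimum at the reactant end of the path at ωB97M-V/def2-TZVP//B3LYP-D3(BJ)/def2-SVP in the gas phase came out 12.1 kcal/mol too high.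

B: Now the breaking bonds, one at a time. What does the optimised geometry have for C4-N9?

A: It has a C4-N9 distance of 1.53 Å at the reactant end of the path and a C4-N9 distance of 1.81 Å at the transition state. The forecast of 2.15 Å for C4-N9 came out 0.34 Å too long.

B: And the bond at C6?

A: Here the path has an N1-C6 distance of 1.51 Å at the reactant end of the path and an N1-C6 distance of 1.80 Å at the transition state. The forecast of 1.95 Å for N1-C6 came out 0.15 Å too long, which counts as a hit.

B: How does the path run between its two ends?

A: The path runs in one stage, and along the path C4-N9 and N1-C6 change together.

B: What do the bond orders say at the saddle point?

A: Bond orders are Wiberg bond orders in the IAO basis and charges are IAO charges, at B3LYP-D3(BJ)/def2-SVP. The saddle point has C4-N9 with a bond order of 0.58 at the transition state and N1-C6 with a bond order of 0.60. Alongside them come C4-N5 with a bond order of 1.23, C6-C2 with a bond order of 1.22 and C2-N5 with a bond order of 1.60. The departing nitrogens show N9-N1 with a bond order of 2.31.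

B: What about the charges on the two carbons that let go?

A: The calculation assigns C4 with a charge of 0.17 e at the reactant end of the path and C4 with a charge of 0.18 e at the transition state. For the second carbon it assigns C6 with a charge of -0.08 e at the reactant end of the path and C6 with a charge of -0.10 e at the transition state.

B: How far have the breaking bonds come, then?

A: C4-N9 has made 36% of its change in bond order, and N1-C6 has made 35% of its change in bond order. At the transition state, C4-N9 and N1-C6 are about equally far along. The two breaking bonds have made 36% of their change in bond order on average at the transition state. As for where on the path this structure stands, the blind forecast that the transition state would be early holds: the saddle point is early.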